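`C/[N:1]=[N+:2](\C)[N-:5]c1c(F)c(F)c(F)c(F)c1F.Cl[C:7]#[CH:4]`

Student: How does this step go, bond by bond, and where on the path does its barrier stand?

Tutor: Start with the ring of five atoms in which the bonds change: N1, N2 and N5 of the azimine, with C7 and C4 of the alkyne. The step as drawn is `C/[N:1]=[N+:2](\C)[N-:5]c1c(F)c(F)c(F)c(F)c1F.Cl[C:7]#[CH:4]>>C[N:1]1[N:2](C)[N:5](c2c(F)c(F)c(F)c(F)c2F)[C:7](Cl)=[CH:4]1`.

The step drawn here, read from left to right, is a 1,3-dipolar cycloaddition of an azimine to an alkyne.

Now read the two partners slowly. The left partner, `C/[N:1]=[N+:2](\C)[N-:5]c1c(F)c(F)c(F)c(F)c1F`, is an open chain of three nitrogens. N1 carries a methyl group and is drawn double to N2. N2, in the centre, carries the second methyl group and a formal plus charge. N5 carries the pentafluorophenyl group and a formal minus charge. The other partner, `Cl[C:7]#[CH:4]`, is a small alkyne: C7 carries the chlorine and C4 carries the hydrogen.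

Then look at the right side of the arrow, `C[N:1]1[N:2](C)[N:5](c2c(F)c(F)c(F)c(F)c2F)[C:7](Cl)=[CH:4]1`. Two new bonds close the ring. N1-C4 forms between the methyl-bearing end of the chain and the hydrogen-bearing carbon. N5-C7 forms between the nitrogen with the fluorinated ring and the chlorine-bearing carbon. N1-N2 drops to a single bond. C4-C7 is drawn triple on the left and double on the right. The formal charges on N2 and N5 are gone in the drawing of the ring.

That is all the structures tell us, and the numbers need a convention. What follows is electronic energy at B3LYP-D3(BJ)/def2-SVP in the gas phase wherever nothing else is named, with each barrier counted from the complex of the two partners. For the bonds, by bond order is meant the Wiberg bond order in the IAO basis.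

How high is the climb on this path? The calculation gives a 19.3 kcal/mol barrier in electronic energy above the complex of the two partners at B3LYP-D3(BJ)/def2-SVP in the gas phase. Beside it stands a 24.2 kcal/mol barrier in electronic energy above the complex of the two partners at ωB97M-V/def2-TZVP//B3LYP-D3(BJ)/def2-SVP in the gas phase.

Where on the way does the transition state lie? The transition state lies at 36% of the stretch of the path in which the bonds change.

How far have the two forming bonds come at the transition state? The two forming bonds have made 30% of their change in bond order at the transition state, on average: by that measure (under 40% early, over 60% late) it is early; where it lies on the way, in per cent of the stretch, is another measure.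

Now keep your eye on N1 and C4, and on N5 and C7: at 49% of the stretch of the path in which the bonds change the electronic energy at B3LYP-D3(BJ)/def2-SVP in the gas phase is 16.0 kcal/mol above the complex of the two partners, with N1-C4 at 1.79 Å (bond order 0.64), N5-C7 at 2.36 Å (0.34).

Do N1-C4 and N5-C7 change together or one after the other? Along the path N1-C4 changes before N5-C7. In the computed profile of the two bonds, N1-C4 reaches half of its change at 42% of the stretch of the path in which the bonds change, and N5-C7 reaches half of its change at 66% of that stretch. The path runs in one stage.

Stay with the same four atoms, N1, C4, N5 and C7, for one more look: at 99% of the stretch of the path in which the bonds change the electronic energy at B3LYP-D3(BJ)/def2-SVP in the gas phase is 26.9 kcal/mol below the complex of the two partners, with N1-C4 at 1.41 Å (bond order 1.11), N5-C7 at 1.66 Å (0.85).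

At 99% of that stretch the path is not yet at its end: the energy there lies 25.3 kcal/mol above the minimum at the product end of the path. The step carries a reaction energy in electronic energy between the minima at the two ends of the path at B3LYP-D3(BJ)/def2-SVP in the gas phase that comes to -52.2 kcal/mol.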